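A: The forecaster's first thought was that `C=CC[C@H](C=C)c1ccc(F)cc1` should undergo a sigmatropic shift through a cyclic array of six carbons. Here is the step with its labels: `Fc1ccc([C@H:7]([CH2:4][CH:1]=[CH2:6])[CH:2]=[CH2:8])cc1>>Fc1ccc(/[CH:7]=[CH:2]\[CH2:8][CH2:6][CH:1]=[CH2:4])cc1`.

B: What can be read off the drawing before any reasoning?

A: C7 carries the fluorophenyl group, a vinyl arm through C2 and an allyl arm through C4. C4-C7 breaks. C6-C8 forms between the two terminal methylene carbons. C1-C4 rises to a double bond and C7-C2 rises to a double bond. C6-C1 drops to a single bond and C2-C8 drops to a single bond. The reacting atoms form a ring of six atoms, and the shape asked about is the boat.

B: How did the forecaster get from there to a barrier?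

A: The forecaster reasoned that a boat should suffer from eclipsing along the two partial bonds and from repulsion between the central carbons. It expected that cost to push the barrier up. Against this, the forecaster argued that the two allyl fragments would take on partial radical character at their ends, and that the aryl group on C7 would stabilise it. The forecaster weighed the two effects, and it expected the barrier to lie between what each alone would suggest.

B: And the geometry?

A: The forecaster thought that the aryl group would encourage the cleavage to run ahead of the bond formation. It therefore expected the breaking distance to be the longer of the two. On position, the forecaster assumed that both bonds would be partly made and partly broken in such a cyclic shift, so it guessed a central transition state.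

B: Then the geometry of the saddle point. What about the new bond?

A: The optimised structure has C6-C8 measuring 2.35 Å at the transition state, on the way to C6-C8 measuring 1.55 Å at the product end of the path. For this distance, the blind forecast of 2.12 Å for C6-C8 at the transition state is 0.23 Å shorter than the calculated value.

B: The bond to C7?

A: It starts with C4-C7 measuring 1.54 Å at the reactant end of the path, and the saddle point shows C4-C7 measuring 2.31 Å at the transition state. The forecast of 2.25 Å for C4-C7 is 0.06 Å shorter than the calculated value and counts as a hit. Side by side, C6-C8 at the transition state, 2.35 Å, is longer than C4-C7, 2.31 Å.

B: Lengths are one gauge. How far have the bonds come by bond order?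

A: A word on definitions: bond orders are Wiberg bond orders in the IAO basis and charges are IAO charges, at B3LYP-D3(BJ)/def2-SVP. In the calculation there is a bond order of 0.32 for C6-C8 at the transition state and a bond order of 0.35 for C4-C7. As shares of the change, C6-C8 has made 32% of its change in bond order, and C4-C7 has made 64% of its change in bond order.

B: What of the four bonds that only shift their order?

A: The two allyl arms carry a bond order of 1.47 for C1-C4, a bond order of 1.51 for C6-C1 and a bond order of 1.40 for C7-C2. The remaining one has a bond order of 1.54 for C2-C8.

B: And the sequence along the path?

A: The path runs in one stage, and along the path C4-C7 changes before C6-C8. The analysis also yields a synchronicity of 0.67 at the transition state.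

B: Where does that put the saddle point between the two ends?

A: The two forming and breaking bonds have made 48% of their change in bond order on average at the transition state. As to its position, the blind forecast that the transition state would be central holds: the transition state is central.

B: Do the charges on the bond ends move?

A: C7 goes from a charge of -0.10 e on C7 at the reactant end of the path to a charge of -0.13 e on C7 at the transition state. C6 goes from a charge of -0.30 e on C6 at the reactant end of the path to a charge of -0.26 e on C6 at the transition state.

B: Now the energies. What is the convention?

A: For what comes next, the level is ωB97M-V/def2-TZVP//B3LYP-D3(BJ)/def2-SVP in the gas phase and the energies are given in electronic energy, unless something else is named; a barrier is counted from the minimum at the reactant end of the path. The two ends of the path are separated by a -2.1 kcal/mol reaction energy in electronic energy between the minima at the two ends of the path at ωB97M-V/def2-TZVP//B3LYP-D3(BJ)/def2-SVP in the gas phase.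

B: How high is the climb through the boat?

A: The computed path has a 46.9 kcal/mol barrier in electronic energy above the minimum at the reactant end of the path at ωB97M-V/def2-TZVP//B3LYP-D3(BJ)/def2-SVP in the gas phase. On that height, the blind forecast of 37.0 kcal/mol for the barrier in electronic energy above the minimum at the reactant end of the path at ωB97M-V/def2-TZVP//B3LYP-D3(BJ)/def2-SVP in the gas phase lies 9.9 kcal/mol under the calculated value.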